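Drawn with its labels, the step is `COc1cccc([C:5]2=[CH:6][CH2:3][S:1](=O)(=O)[C@@H:4]2C)c1>>COc1cccc(/[C:5]([CH:6]=[CH2:3])=[CH:4]\C)c1.O=[S:1]=O`. The reactant is a five-membered ring of one sulfur and four carbons. S1 carries two oxygens as a sulfonyl group and is bonded to two ring carbons: C3, a methylene carbon, and C4, a stereocentre that bears a methyl group and one hydrogen. C4 is bonded in turn to C5, which bears the aryl ring, with its methoxy group meta to the point of attachment. C5 is joined by the ring's double bond to C6, a carbon with one hydrogen, and C6 is bonded to C3, which completes the ring as drawn. The two carbons on sulfur thus differ: C3 has only hydrogens besides its ring bonds, whereas C4 has the methyl group and stands next to the aryl-bearing carbon.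

The products show what has to change. Sulfur leaves with both of its oxygens as sulfur dioxide, so C3-S1 and C4-S1 break. No new sigma bond forms in their place. The four carbons stay in one open chain, in the sequence C3, C6, C5, C4. Along that chain, C3-C6 rises to a double bond and C5-C4 rises to a double bond, while C6-C5 drops to a single bond. The one double bond of the ring thus gives way to two double bonds at the ends of the chain, and the chain is the diene `[CH2:3]=[CH:6]/[C:5](=[CH:4]/C)c1cccc(OC)c1`. C3 ends as a terminal methylene carbon. The methyl group stays on C4, now an end carbon of the diene, and the aryl ring stays on C5, an inner carbon.

Energies are electronic, at B3LYP-D3(BJ)/def2-SVP; the barrier is counted from the minimum at the reactant end of the path; each number in a solvent rests on single points at the gas-phase geometries and is set against the gas phase; 0.5 kcal/mol or less counts as about the same. The calculation finds a barrier of 20.0 kcal/mol in the gas phase for this step. For acetonitrile, the conductor-like model raises the barrier by 1.5 kcal/mol; SMD raises it by 1.6 kcal/mol. For toluene, the conductor-like model raises the barrier by 0.9 kcal/mol; SMD raises it by 0.9 kcal/mol. Of the two solvents in the conductor-like model, acetonitrile gives the higher barrier, by 0.6 kcal/mol. Charges are IAO charges. The labelled atoms are the sulfur S1 and the four ring carbons C3, C4, C5 and C6; at them C3-S1 and C4-S1 break, C3-C6 and C5-C4 rise to double bonds, and C6-C5 drops to a single bond. At the transition state the labelled atoms bear 0.61 e less charge, signs aside, than at the reactant end of the path. Take 100 steps computed alike whose labelled atoms bear over 0.10 e less charge, signs aside, at the transition state: acetonitrile in the conductor-like model lowers the barrier in 31 of them, leaves it about the same in 37 and raises it in 32; this step is among the 32 with the higher barrier; in SMD acetonitrile raises this step's barrier. With the geometries unchanged, a better level, ωB97M-V/def2-TZVP, gives this step a gas-phase barrier of 33.0 kcal/mol.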